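Which bonds change in the step `N[NH:3][CH:7]=O.N/[CH:4]=[CH:1]\O>>N[CH:4]([CH:7]=O)[CH:1](O)[NH:3]N`, and what does the calculation give for its barrier? As drawn, in `N[NH:3][CH:7]=O` an amino group sits on N3 and a formyl group, C7 with its oxygen, is bonded to N3, while in `N/[CH:4]=[CH:1]\O` an amino group stands on C4 and a hydroxyl group on C1. The class of this step gathers steps that start from two molecules, drawn from a public data set and recomputed at one level, in each of which, as here, a carbon-carbon bond forms, a carbon-nitrogen bond forms, a carbon-nitrogen bond breaks and a carbon-carbon double bond becomes a single bond. For the class it counts which bonds change and which of them share an atom, nothing else in the molecules; no member has more than 10 non-hydrogen atoms. The hydrazide carries one hydrogen on N3 and one on C7, where a double bond to oxygen stands. The enol carries one hydrogen each on C1 and C4, the two ends of its double bond. The new carbon-carbon bond is C7-C4, which forms between the formyl carbon and the amino-bearing carbon. The new carbon-nitrogen bond is N3-C1, which forms between the hydrazide nitrogen and the hydroxyl-bearing carbon. The bond lost is N3-C7, which breaks between that nitrogen and the formyl carbon. C1-C4 drops to a single bond. At the saddle point the reacting atoms N3, C7, C4 and C1 form a ring of four atoms. In the product `N[NH:3][CH:1](O)[CH:4](N)[CH:7]=O`, C4 bears the amino group and the formyl group, and C1 bears the hydroxyl group and the hydrazine chain through N3. Measured from the separated molecules, the two barriers share one level, B3LYP-D3(BJ)/def2-SVP in the gas phase, which also gave geometries and harmonic frequencies; in this class two molecules meet at the saddle point. Zero-point energy is what a molecule's vibrations keep at absolute zero; a barrier takes in its change from starting point to saddle point. The electronic barrier of this step, 30.4 kcal/mol, becomes 32.0 kcal/mol with zero-point energy: the correction amounts to +1.6 kcal/mol. Counted over 210 of the class's steps, the correction has a median of +1.1 kcal/mol; the middle four fifths reach from +0.3 kcal/mol to +1.9 kcal/mol; the step told here lies inside that range. On a further step of the class add 1.1 kcal/mol to the electronic barrier and keep a margin of 0.8 kcal/mol: that held in at least four of five counted steps. Checked on this step itself: 31.5 kcal/mol from the rule, 32.0 kcal/mol from the calculation, a distance of 0.5 kcal/mol, inside the margin.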